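Notes to self, reading the drawing: `[CH:5]#[N+:1][CH2-:2].CCOC[C:3]#[CH:4]>>CCOC[C:3]1=[CH:4][CH:5]=[N:1][CH2:2]1`. The step drawn here, read from left to right, is a 1,3-dipolar cycloaddition of a nitrile ylide to an alkyne. On the ylide `[CH:5]#[N+:1][CH2-:2]`, only hydrogens sit at the reacting carbons: C5 is a terminal carbon with one hydrogen, triple-bonded to N1, which carries the formal plus charge, and C2 is a methylene end with the formal minus charge, singly bonded to N1. The alkyne `[CH:4]#[C:3]COCC` is terminal: C4 has one hydrogen, and C3 carries the ethoxymethyl group, its ether oxygen one carbon away from C3. Two bonds form: C5-C4 and C2-C3. The triple bond C4-C3 is drawn double in the product. That product, `CCOC[C:3]1=[CH:4][CH:5]=[N:1][CH2:2]1`, is a neutral five-membered ring, with C3 holding the ethoxymethyl group, C4 and C5 one hydrogen each, and C5 double-bonded to N1. Both barriers are electronic energies in the gas phase, counted from the separated molecules, on geometries from B3LYP-D3(BJ)/def2-SVP. 12.1 kcal/mol at B3LYP/def2-SVP, 6.4 kcal/mol at B3LYP-D3(BJ)/def2-SVP: this step's barrier moves by -5.7 kcal/mol between the two. The class's own record, 143 steps computed alike: a median move of -6.3 kcal/mol, eight of ten from -9.1 kcal/mol to -5.2 kcal/mol: this step lies inside that span. What carries over to a next step computed alike is the barrier at B3LYP/def2-SVP plus the class's median, with an allowance of 2.8 kcal/mol, as an estimate of the barrier at B3LYP-D3(BJ)/def2-SVP: it held in eight of ten or more of these steps. Taken as it is, this step's barrier at B3LYP/def2-SVP misses the one at B3LYP-D3(BJ)/def2-SVP by 5.7 kcal/mol; adding the median gives 5.8 kcal/mol and leaves 0.6 kcal/mol: within the allowance. This step is itself among the 143 steps counted.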